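`COC(OC)[C:3]1=[CH:4][CH2:5][S:2](=O)(=O)[C:9]1(C)C`

Two bonds have to break in this step, C5-S2 and C9-S2, and you can read both straight off the reaction as drawn: `COC(OC)[C:3]1=[CH:4][CH2:5][S:2](=O)(=O)[C:9]1(C)C>>COC(OC)[C:3]([CH:4]=[CH2:5])=[C:9](C)C.O=[S:2]=O`. As drawn, from left to right, this step is a cheletropic loss of sulfur dioxide from a 3-sulfolene to a diene. Take the reactant, `COC(OC)[C:3]1=[CH:4][CH2:5][S:2](=O)(=O)[C:9]1(C)C`, and walk round its ring with me. You start at C3, step across the double bond to C4, go on to the methylene carbon C5, then to S2, then to C9, and come back to C3. That walk closes a ring of five atoms. What hangs on it? C3 carries a carbon with two methoxy groups, C9 carries two methyl groups, and S2 carries two oxygens.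

Now the other side. S2 leaves with its two oxygens as `O=S=O`. The carbons remain as the diene `[CH2:5]=[CH:4][C:3](=[C:9](C)C)C(OC)OC`. Compare the drawings and you see what the carbons must do: C3-C9 rises to a double bond, C5-C4 rises to a double bond, and C4-C3 drops to a single bond. In the diene, C5 is a methylene end, C9 still holds its two methyl groups, and C3 still carries the carbon with two methoxy groups.

Those are the structures; the rest needs the calculation, so two conventions come in here. For everything that comes next, the level is B3LYP-D3(BJ)/def2-SVP in the gas phase, the energies are given in electronic energy and a barrier is counted from the minimum at the reactant end of the path, unless something else is named. Also, bond orders are Wiberg bond orders in the IAO basis.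

Now follow the path from the reactant end. The path has a single stage. Where does the transition state lie? The transition state is reached at 50% of the stretch of the path in which the bonds change, and judged by how far the bond changes have come, the transition state is late. Look there at S2 and its two carbons, C5 and C9: 50% of the way along the stretch of the path in which the bonds change, the electronic energy at B3LYP-D3(BJ)/def2-SVP in the gas phase lies 22.5 kcal/mol above the minimum at the reactant end of the path; C5-S2 measures 2.35 Å (bond order 0.33), C9-S2 measures 2.41 Å (0.28). How high is the barrier, then? The calculation gives a barrier of 22.5 kcal/mol above the minimum at the reactant end of the path, in electronic energy at B3LYP-D3(BJ)/def2-SVP in the gas phase. A second level of theory gives a barrier of 38.2 kcal/mol above the minimum at the reactant end of the path, in electronic energy at ωB97M-V/def2-TZVP//B3LYP-D3(BJ)/def2-SVP in the gas phase.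

Go on along the path and keep your eye on S2, C5 and C9 once again. 98% of the way along the stretch of the path in which the bonds change, the electronic energy at B3LYP-D3(BJ)/def2-SVP in the gas phase lies 13.7 kcal/mol above the minimum at the reactant end of the path; C5-S2 measures 2.90 Å (bond order 0.06), C9-S2 measures 2.83 Å (0.07). At 98% of that stretch the path is not yet at its end: the energy there lies 8.8 kcal/mol above the minimum at the product end of the path. The step has a reaction energy of 4.9 kcal/mol between the minima at the two ends of the path, in electronic energy at B3LYP-D3(BJ)/def2-SVP in the gas phase. With the geometries unchanged, a better level, ωB97M-V/def2-TZVP, gives this step a reaction energy of +16.9 kcal/mol.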